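What sits on the reacting atoms? In the step as drawn, `FC(F)(F)C(F)(F)[C@H]1C[C@@H:6]2[N:5]=[N:3][C@@:1]1(c1ccccc1Cl)[N:2]=[N:7]2>>FC(F)(F)C(F)(F)[C@H]1C[CH:6]=[N:5][N:3]=[C:1]1c1ccccc1Cl.[N:7]#[N:2]`, C1 carries a chlorophenyl ring with the chlorine ortho to C1, and the ring carbon next to C1 carries a pentafluoroethyl group. C6 carries a hydrogen, and its ring neighbour outside the nitrogen bridges is a methylene group. C1 and C6 are the bridgeheads of the reactant, joined by three bridges of two atoms each: N2 with N7, N3 with N5, and the two carbons just named.

Which bonds have to change? C1-N2 breaks and N7-C6 breaks, so N2 and N7 leave as dinitrogen. C1-N3 rises to a double bond, C6-N5 rises to a double bond, N2-N7 rises to a triple bond, and N5-N3 drops to a single bond. What stays behind is a six-membered ring holding C1, N3, N5, C6 and the two bridge carbons.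

The step drawn here, read from left to right, is a retro-Diels-Alder loss of dinitrogen from the bridged adduct of an azine and an alkene or allene.

The saddle point and the minima on both sides were optimised at B3LYP-D3(BJ)/def2-SVP, and each other level here is a single point on those geometries. Two things have to be known: how high is this saddle point, and how much of that height depends on the level? Unless the sentence names something else, read every energy as electronic energy at B3LYP-D3(BJ)/def2-SVP in the gas phase and every barrier as measured from the reactant at its lowest located minimum. At the geometry's own level the calculation gives a barrier that comes to 10.7 kcal/mol in electronic energy above the reactant at its lowest located minimum at B3LYP-D3(BJ)/def2-SVP in the gas phase. The whole step comes with a -36.4 kcal/mol reaction energy in electronic energy between the separate, relaxed molecules of the two sides at B3LYP-D3(BJ)/def2-SVP in the gas phase.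

A sceptic changes one thing at a time, so the basis set stays and the functional is exchanged. Single-point energies on those geometries yield a barrier that comes to 15.0 kcal/mol in electronic energy above the reactant at its lowest located minimum at ωB97X-D/def2-SVP//B3LYP-D3(BJ)/def2-SVP in the gas phase. Against the geometry's own level, going from B3LYP-D3(BJ)/def2-SVP to ωB97X-D/def2-SVP//B3LYP-D3(BJ)/def2-SVP, in electronic energy in the gas phase, raises the barrier, counted from the reactant at its lowest located minimum, by 4.3 kcal/mol. For the whole step there is a -35.5 kcal/mol reaction energy in electronic energy between the separate, relaxed molecules of the two sides at ωB97X-D/def2-SVP//B3LYP-D3(BJ)/def2-SVP in the gas phase.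

What happens when that functional stays and the basis set is exchanged? Single-point energies on the same geometries now yield a barrier that comes to 13.4 kcal/mol in electronic energy above the reactant at its lowest located minimum at ωB97X-D/6-311+G(d,p)//B3LYP-D3(BJ)/def2-SVP in the gas phase. Again set against the geometry's own level, going from B3LYP-D3(BJ)/def2-SVP to ωB97X-D/6-311+G(d,p)//B3LYP-D3(BJ)/def2-SVP, in electronic energy in the gas phase, raises the barrier, counted from the reactant at its lowest located minimum, by 2.7 kcal/mol. The whole step now comes with a -39.3 kcal/mol reaction energy in electronic energy between the separate, relaxed molecules of the two sides at ωB97X-D/6-311+G(d,p)//B3LYP-D3(BJ)/def2-SVP in the gas phase.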